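Student: How high is the barrier of this rearrangement, and how does the number depend on the level at which it is evaluated?

Tutor: Start with the bonds. In `Oc1ccc([C@H:8]([CH2:3][CH:7]=[CH2:4])[CH:9]=[CH2:6])cc1` the carbon C8 bears the hydroxyphenyl ring, a vinyl group made of C9 and C6, and an allyl group made of C3, C7 and C4. On the way to `Oc1ccc(/[CH:8]=[CH:9]\[CH2:6][CH2:4][CH:7]=[CH2:3])cc1` the bond C4-C6 forms between the two terminal methylene carbons, and C3-C8 breaks. The double bonds change places as well. C4-C7 drops to a single bond and C9-C6 drops to a single bond, while C7-C3 rises to a double bond and C8-C9 rises to a double bond. The new double bond C8-C9 stands next to the benzene ring in the product.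

At the saddle point the reacting atoms C3, C7, C4, C6, C9 and C8 form a ring of six atoms, and its shape is a chair. The saddle point and the minima on both sides were optimised at B3LYP-D3(BJ)/def2-SVP in the gas phase; every other level named below is a single point on those structures.

Now your question can be split. How high is the barrier at the geometry's own level? What does the same saddle point give when the dispersion term is left out of the level's name, and what when the basis set in the name is changed?

A convention comes before any energy: unless something else is named, an energy here is an electronic energy at B3LYP-D3(BJ)/def2-SVP in the gas phase, and a barrier is counted from the reactant at its lowest located minimum.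

For the geometry's own level, the calculation finds a barrier of 31.6 kcal/mol in electronic energy above the reactant at its lowest located minimum at B3LYP-D3(BJ)/def2-SVP in the gas phase. The step ends with a reaction energy of -4.8 kcal/mol in electronic energy between the separate, relaxed molecules of the two sides at B3LYP-D3(BJ)/def2-SVP in the gas phase.

Next take the level with the same basis set. Here the saddle point has a barrier of 35.0 kcal/mol in electronic energy above the reactant at its lowest located minimum at B3LYP/def2-SVP//B3LYP-D3(BJ)/def2-SVP in the gas phase. As for the shift, set against B3LYP-D3(BJ)/def2-SVP, B3LYP/def2-SVP//B3LYP-D3(BJ)/def2-SVP raises the barrier, counted from the reactant at its lowest located minimum, by 3.4 kcal/mol, both in electronic energy in the gas phase. The two sides of the step are then separated by a reaction energy of -5.4 kcal/mol in electronic energy between the separate, relaxed molecules of the two sides at B3LYP/def2-SVP//B3LYP-D3(BJ)/def2-SVP in the gas phase.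

Then comes the level with the other basis set. The result is a barrier of 31.7 kcal/mol in electronic energy above the reactant at its lowest located minimum at B3LYP-D3(BJ)/def2-TZVP//B3LYP-D3(BJ)/def2-SVP in the gas phase, and the step shows a reaction energy of -4.1 kcal/mol in electronic energy between the separate, relaxed molecules of the two sides at B3LYP-D3(BJ)/def2-TZVP//B3LYP-D3(BJ)/def2-SVP in the gas phase. For the shift of the barrier, set against B3LYP-D3(BJ)/def2-SVP, B3LYP-D3(BJ)/def2-TZVP//B3LYP-D3(BJ)/def2-SVP moves the barrier, counted from the reactant at its lowest located minimum, by 0.1 kcal/mol, which counts as about the same, both in electronic energy in the gas phase.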